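Start with what sits on the reacting atoms. In `CC(=O)[C:3]#[N+:8][O-:4]` the carbon C3 carries an acetyl group and is tied to N8, which in turn bears the negatively charged oxygen O4. In `CO/[CH:5]=[CH:2]/[N+](=O)[O-]` the alkene carbon C5 carries a methoxy group and its neighbour C2 carries a nitro group, the two groups standing trans across the double bond. The product `CO[C@H:5]1[C:3](C(C)=O)=[N:8][O:4][C@@H:2]1[N+](=O)[O-]` is a ring of five atoms as drawn: C5, C3, N8, O4 and C2.

Reading from one side to the other, two new bonds are needed. C3-C5 forms, joining the acetyl-bearing carbon to the methoxy-bearing carbon. O4-C2 forms, joining the oxygen to the nitro-bearing carbon. Alongside these, C3-N8 drops to a double bond and C5-C2 drops to a single bond. At the saddle point the reacting atoms form a ring of five atoms. The saddle point and the minima on both sides were optimised at B3LYP-D3(BJ)/def2-SVP in the gas phase; the other levels are single points on those same structures.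

How high is the climb to that saddle point, and what does each level make of it? How much energy does ring closure give back? A word on conventions comes before any value: energies are given in electronic energy at B3LYP-D3(BJ)/def2-SVP in the gas phase, unless something else is named, and a barrier is counted from the separated molecules.

The geometry's own level yields a 12.7 kcal/mol barrier in electronic energy above the separated molecules at B3LYP-D3(BJ)/def2-SVP in the gas phase. The single points then return an 18.3 kcal/mol barrier in electronic energy above the separated molecules at M06-2X/6-311+G(d,p)//B3LYP-D3(BJ)/def2-SVP in the gas phase. After that comes a 17.9 kcal/mol barrier in electronic energy above the separated molecules at ωB97M-V/def2-TZVP//B3LYP-D3(BJ)/def2-SVP in the gas phase.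

Now the reaction energies, in the same order of levels. Ring closure comes out with a -36.9 kcal/mol reaction energy in electronic energy between the separate, relaxed molecules of the two sides at B3LYP-D3(BJ)/def2-SVP in the gas phase. The next value is a -44.4 kcal/mol reaction energy in electronic energy between the separate, relaxed molecules of the two sides at M06-2X/6-311+G(d,p)//B3LYP-D3(BJ)/def2-SVP in the gas phase. The remaining one is a -45.7 kcal/mol reaction energy in electronic energy between the separate, relaxed molecules of the two sides at ωB97M-V/def2-TZVP//B3LYP-D3(BJ)/def2-SVP in the gas phase.

What remains is the distance of each single-point barrier from the barrier of the geometry's own level. Set against B3LYP-D3(BJ)/def2-SVP, M06-2X/6-311+G(d,p)//B3LYP-D3(BJ)/def2-SVP raises the barrier, counted from the separated molecules, by 5.6 kcal/mol, both in electronic energy in the gas phase. Set against B3LYP-D3(BJ)/def2-SVP, ωB97M-V/def2-TZVP//B3LYP-D3(BJ)/def2-SVP raises the barrier, counted from the separated molecules, by 5.2 kcal/mol, both in electronic energy in the gas phase.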